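How high is the barrier for this hydrogen move on cobalt? Start with the drawing of the cobalt hydride alkene complex: `[CoH:5]<-1(<-[C-]#[O+])(<-[C-]#[O+])(<-[CH2:1]=[CH:2]1CN([C@@H]1c2c(cccc2)C(CC1)=O)C1CCCC1)<-[C-:3]#[O+]>>[Co:5](<-[C-]#[O+])([CH2:1][CH2:2]CN(C1CCCC1)[C@@H]1c2c(cccc2)C(=O)CC1)(<-[C-]#[O+])<-[C-:3]#[O+]`. The step is a hydride shift from cobalt to the inner carbon of a bound alkene. The ligands on Co5 at the start include three carbon monoxide ligands, alongside hydride H5 and the alkene of C1 and C2, held side-on. C1 is the terminal methylene of that alkene, and C3 is the carbon of a carbon monoxide ligand. C2 carries a side chain ending in an amine, whose nitrogen bears a cyclopentyl group and a ketone-containing ring fused to benzene. C2-H5 forms, and Co5-H5 and Co5-C2 pass into an agostic contact. The neural network potential OrbMol v2 yielded both geometries and energies; OrbMol v2 was fitted to ωB97M-V/def2-TZVPD, and a small network trained at that level on similar steps corrected energies and geometries alike.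

The drawing leaves some things open. How does the alkene lie against the hydride? The alkene starts turned across the bond from Co5 to H5 and has not fully lined up at the saddle point. Which ligand stands opposite H5? At the start C3 stands opposite H5 on Co5, and at the end it stands beside H5. What holds H5 and C2 in the end? At the end H5 and C2 are held by Co5 in an agostic contact, which the drawing omits. Some bookkeeping before the shapes. The complex was computed as a singlet at all three points. One arrangement of the ligands was computed. No other reactive group of the molecule was tested.

Now the shape at the three points, starting with the moving hydrogen. At the transition state C2-H5 is 1.74 Å, in the product form 1.17 Å. Co5-H5 passes from 1.47 Å through 1.49 Å in the transition structure to 1.74 Å. Next come the contacts from cobalt to the alkene carbons. Co5-C2 is 2.09 Å in the reactant form, 2.12 Å at the saddle point and 2.21 Å in the product form. Co5-C1 moves from 2.07 Å at the saddle point to 1.97 Å in the product form. Then the carbon frame and the carbonyl. At the saddle point C2-C1 stands at 1.40 Å; it is 1.39 Å in the reactant form and 1.50 Å in the product form. Co5-C3 moves from 1.83 Å in the reactant form to 1.79 Å at the transition state and to 1.77 Å in the product form. Two angles complete the saddle geometry. The angle C1-Co5-H5 is 89° at the saddle point, and at the saddle point the angle Co5-H5-C2 comes to 82°.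

Now the energies. The zero is the first minimum, in gas-phase electronic energy. The path climbs to a saddle point 6.2 kcal/mol above the start. A single starting conformer stands behind the barrier. The second minimum sits 2.4 kcal/mol below the first, and from there the step faces a return barrier of 8.6 kcal/mol. One note for my summary: zero-point energy is not part of the electronic energies, while a hydrogen moves in this step.

The drawing fixed which carbon ends on cobalt, and the calculation did not choose it.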